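`C[C:5]1([C:1](C)(N)[NH2:8])[N:3]=[N:2]1`

A: Start with the ring in which the bonds change. At the saddle point the reacting atoms form a ring of five: H8, N8, C1, C5 and N3. The whole step is `C[C:5]1([C:1](C)(N)[NH2:8])[N:3]=[N:2]1>>C[C:5]1=[N:2][NH:3]1.[H]/[N:8]=[C:1](/C)N`.

B: Read it off the reactant for me.

A: In `C[C:5]1([C:1](C)(N)[NH2:8])[N:3]=[N:2]1` the carbon C5 belongs to a three-membered ring with N2 and N3, and it carries a methyl group and C1. C1 holds a methyl group and two amino groups; one of these is N8, which bears H8. The hydrogen changes its partner: N8-H8 breaks and N3-H8 forms. In the same step C5-C1 breaks, so the molecule falls into two fragments.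

B: And the multiple bonds?

A: They move round. C1-N8 rises to a double bond, which gives `[H]/[N:8]=[C:1](/C)N`. Within the small ring C5-N2 rises to a double bond and N3-N2 drops to a single bond, which gives `C[C:5]1=[N:2][NH:3]1`.

B: Six bonds change, then, and the small ring stays closed. Where were the geometries found?

A: All at one level, the saddle point and the minima on both sides alike. The convention comes now, ahead of any energy: the level is B3LYP-D3(BJ)/def2-SVP in the gas phase and the energies are given in electronic energy, unless something else is named; a barrier is counted from the minimum at the reactant end of the path.

B: How high is the barrier there? Which way does the number move with another functional on those structures, and by how much?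

A: At the geometry's own level the calculation gives a barrier of 54.0 kcal/mol in electronic energy above the minimum at the reactant end of the path at B3LYP-D3(BJ)/def2-SVP in the gas phase. For the energy of the step it gives a reaction energy of 14.5 kcal/mol in electronic energy between the minima at the two ends of the path at B3LYP-D3(BJ)/def2-SVP in the gas phase.

B: Take the same functional with the dispersion term left off.

A: That single point gives a barrier of 53.9 kcal/mol in electronic energy above the minimum at the reactant end of the path at B3LYP/def2-SVP//B3LYP-D3(BJ)/def2-SVP in the gas phase. As for the shift, going from B3LYP-D3(BJ)/def2-SVP to B3LYP/def2-SVP//B3LYP-D3(BJ)/def2-SVP, in electronic energy in the gas phase, moves the barrier, counted from the minimum at the reactant end of the path, by 0.1 kcal/mol, which counts as about the same. The energy of the step then comes out as a reaction energy of 11.9 kcal/mol in electronic energy between the minima at the two ends of the path at B3LYP/def2-SVP//B3LYP-D3(BJ)/def2-SVP in the gas phase.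

B: Now the other functional with its own basis set.

A: There the calculation gives a barrier of 63.8 kcal/mol in electronic energy above the minimum at the reactant end of the path at M06-2X/def2-TZVP//B3LYP-D3(BJ)/def2-SVP in the gas phase, and for the step it gives a reaction energy of 19.1 kcal/mol in electronic energy between the minima at the two ends of the path at M06-2X/def2-TZVP//B3LYP-D3(BJ)/def2-SVP in the gas phase.

B: And the shift against the geometry's own level?

A: According to the calculation, going from B3LYP-D3(BJ)/def2-SVP to M06-2X/def2-TZVP//B3LYP-D3(BJ)/def2-SVP, in electronic energy in the gas phase, raises the barrier, counted from the minimum at the reactant end of the path, by 9.8 kcal/mol.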